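Let us write the step on the board and name the bonds that have to be made: `N#Cc1ccc([N:8]=[N+:1]=[N-:6])cc1.CO[C:9]#[C:5]C>>CO[c:9]1[n:6][n:1][n:8](-c2ccc(C#N)cc2)[c:5]1C`. Two bonds form, N8-C5 and N6-C9, and the drawing shows no bond breaking outright. N8 carries the benzene ring with the cyano group, and N6 is the end atom of the nitrogen chain. C5 carries the methyl group and C9 the methoxy group. C5-C9 is drawn as a triple bond on the left and as a ring bond on the right. The molecule on the right has a five-membered ring of three nitrogens and two carbons.

The step drawn here, read from left to right, is a 1,3-dipolar cycloaddition of an azide to an alkyne.

What do we write above the arrow? How high is the saddle point between these two molecules, and when we say "the barrier", which number do we mean?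

We need a convention before any energy goes on the board: the level is ωB97M-V/def2-TZVP//B3LYP-D3(BJ)/def2-SVP in the gas phase, the energies are given in electronic energy and a barrier is counted from the separated molecules, unless something else is named. On that footing, the saddle point stands at a 22.4 kcal/mol barrier above the separated molecules, in electronic energy at ωB97M-V/def2-TZVP//B3LYP-D3(BJ)/def2-SVP in the gas phase.

Now let us walk through the kinds of energy one at a time, keeping this one saddle point in view. Zero-point energy is the first stop. Here we write down a 23.0 kcal/mol barrier above the separated molecules, in electronic energy with zero-point energy at ωB97M-V/def2-TZVP//B3LYP-D3(BJ)/def2-SVP in the gas phase. Going from electronic energy to electronic energy with zero-point energy at B3LYP-D3(BJ)/def2-SVP in the gas phase moves the barrier, counted from the separated molecules, by 0.6 kcal/mol: the two values count as about the same.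

Enthalpy is the next stop. The entry for it is a 22.6 kcal/mol barrier above the separated molecules, in enthalpy at ωB97M-V/def2-TZVP//B3LYP-D3(BJ)/def2-SVP in the gas phase. Going from electronic energy to enthalpy at B3LYP-D3(BJ)/def2-SVP in the gas phase moves the barrier, counted from the separated molecules, by 0.2 kcal/mol: the two values count as about the same.

Then comes free energy. The free energy of activation is the Gibbs energy of the transition state minus that of the reactants, each taken in a chosen standard state. Our first entry of this kind is a 36.1 kcal/mol barrier above the separated molecules, in free energy (harmonic, 1 atm) at ωB97M-V/def2-TZVP//B3LYP-D3(BJ)/def2-SVP in the gas phase. Going from electronic energy to free energy (harmonic, 1 atm) at B3LYP-D3(BJ)/def2-SVP in the gas phase raises the barrier, counted from the separated molecules, by 13.7 kcal/mol.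

What happens when we change the treatment of the low modes? The board now carries a 36.8 kcal/mol barrier above the separated molecules, in free energy (low modes after Grimme, 1 atm) at ωB97M-V/def2-TZVP//B3LYP-D3(BJ)/def2-SVP in the gas phase. Going from electronic energy to free energy (low modes after Grimme, 1 atm) at B3LYP-D3(BJ)/def2-SVP in the gas phase raises the barrier, counted from the separated molecules, by 14.4 kcal/mol.

Last comes the standard state. Returning to the harmonic treatment, we note a 34.2 kcal/mol barrier above the separated molecules, in free energy (harmonic, 1 M) at ωB97M-V/def2-TZVP//B3LYP-D3(BJ)/def2-SVP in the gas phase. Going from electronic energy to free energy (harmonic, 1 M) at B3LYP-D3(BJ)/def2-SVP in the gas phase raises the barrier, counted from the separated molecules, by 11.8 kcal/mol. Keeping the low modes after Grimme, we note a 34.9 kcal/mol barrier above the separated molecules, in free energy (low modes after Grimme, 1 M) at ωB97M-V/def2-TZVP//B3LYP-D3(BJ)/def2-SVP in the gas phase. Going from electronic energy to free energy (low modes after Grimme, 1 M) at B3LYP-D3(BJ)/def2-SVP in the gas phase raises the barrier, counted from the separated molecules, by 12.5 kcal/mol.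

Every entry so far belongs to one and the same saddle point. Where does the step lead? Its end is the ring on the right, `COc1nnn(-c2ccc(C#N)cc2)c1C`.

The step has a reaction energy of -69.8 kcal/mol between the minima at the two ends of the path, in electronic energy at B3LYP-D3(BJ)/def2-SVP in the gas phase.

The path has a reaction energy of -72.9 kcal/mol between the minima at the two ends of the path, in electronic energy at ωB97M-V/def2-TZVP//B3LYP-D3(BJ)/def2-SVP in the gas phase.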